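Look at the two molecules before you touch any energy. The diazo compound `COC(=O)[C:8](C#N)=[N+:1]=[N-:4]` has C8 as its carbon end, and C8 carries two groups of its own, an ester group and a cyano group. N1 is bonded to C8, and N4 is the terminal nitrogen bonded to N1. The alkyne `C[C:2]#[C:6]CO` has two different ends: C2 bears a methyl group, and C6 bears a hydroxymethyl group.

What must happen when these two meet? C8 and N4 are the two ends of a three-atom chain, and C2 and C6 are the two carbons of the triple bond. Each end of the chain bonds to one alkyne carbon, and a five-membered ring closes, holding C8, N1, N4 and both alkyne carbons. C8 ends up bonded to the ester group, the cyano group, N1 and one alkyne carbon.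

How many ways can that go? Two, and they differ in which alkyne carbon goes to which end of the chain. Path 1 is `COC(=O)[C:8](C#N)=[N+:1]=[N-:4].C[C:2]#[C:6]CO>>COC(=O)[C@:8]1(C#N)[N:1]=[N:4][C:6](CO)=[C:2]1C`. Here C8-C2 forms and N4-C6 forms, and the product `COC(=O)[C@:8]1(C#N)[N:1]=[N:4][C:6](CO)=[C:2]1C` has the methyl-bearing C2 bonded to C8 and the hydroxymethyl-bearing C6 bonded to N4. Path 2 is `COC(=O)[C:8](C#N)=[N+:1]=[N-:4].C[C:2]#[C:6]CO>>COC(=O)[C@:8]1(C#N)[N:1]=[N:4][C:2](C)=[C:6]1CO`. Here C8-C6 forms and N4-C2 forms, and the product `COC(=O)[C@:8]1(C#N)[N:1]=[N:4][C:2](C)=[C:6]1CO` has the two groups swapped: the hydroxymethyl-bearing C6 is bonded to C8, and the methyl-bearing C2 is bonded to N4. On both paths C8-N1 drops to a single bond, and the bond between the alkyne carbons drops to a double bond.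

Which path should have the lower barrier, going by the structures alone? The forecaster reasoned that the ester group and the cyano group on C8 made the dipole strongly electron-poor. The forecaster thought that the empty orbital of the dipole would govern the interaction, with its weight on N4 and C8. It reasoned that the methyl group on C2 would push the occupied density of the alkyne toward C6. The forecaster expected that the best orbital match would join N4 to C6. It also argued that the smaller methyl group would be the better neighbour for C8 and its two groups. It pictured a stabilising contact between the hydroxyl group and the lone pair of N4 on path 1. The forecaster expected that path 1 would have the lower barrier.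

Unless something else is named, an energy here is an electronic energy at ωB97M-V/def2-TZVP on geometries from B3LYP-D3(BJ)/def2-SVP in the gas phase, and a barrier is counted from the separated molecules. The blind forecast that path 1 would have the lower barrier does not hold: the barrier in electronic energy above the separated molecules at ωB97M-V/def2-TZVP//B3LYP-D3(BJ)/def2-SVP in the gas phase on path 2, 21.5 kcal/mol, and that on path 1, 21.4 kcal/mol, are about the same.

What do the two transition states look like? On both paths the reacting atoms form a ring of five atoms, and on both the ester carbonyl group is s-trans to the reacting C8-N1 double bond. Bond orders are Wiberg bond orders in the IAO basis, at B3LYP-D3(BJ)/def2-SVP. How far have the new bonds come on path 1? Take C8-C2 and N4-C6 as a pair. C8-C2 has covered 27% of the way to its product bond order at the transition state of path 1, and N4-C6 has covered 32% of the way to its product bond order. Set side by side, at the transition state of path 1, N4-C6 and C8-C2 are about equally far along.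

Now do the same on path 2, where the pair is C8-C6 and N4-C2. C8-C6 has covered 27% of the way to its product bond order at the transition state of path 2, and N4-C2 has covered 31% of the way to its product bond order. Here too, at the transition state of path 2, N4-C2 and C8-C6 are about equally far along.

Where do these saddle points sit along the way from reactants to products? The transition state is early in both paths. And the two paths side by side? The two paths are about the same in the mean share of their change in bond order that the two forming bonds have made and the synchronicity, all at the transition state.

How far apart do the barriers stand, then? In the calculation, the barrier in electronic energy above the separated molecules at ωB97M-V/def2-TZVP//B3LYP-D3(BJ)/def2-SVP in the gas phase of path 1 and that of path 2 lie 0.1 kcal/mol apart, which counts as about the same. Path 1 and path 2 lie too close to name a winner.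

One more pair of barriers deserves your eye, from the method that gave the geometries. Here the barrier in electronic energy above the separated molecules at B3LYP-D3(BJ)/def2-SVP in the gas phase on path 2, 15.5 kcal/mol, and that on path 1, 14.7 kcal/mol, are about the same.

Finally, look past the transition states to the two products, the five-membered rings you drew at the start. The reaction energy in electronic energy between the separate, relaxed molecules of the two sides at ωB97M-V/def2-TZVP//B3LYP-D3(BJ)/def2-SVP in the gas phase on path 2, -45.7 kcal/mol, is lower than that on path 1, -43.7 kcal/mol.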